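`c1coc(-c2ccc[c:3]([N+:1]#[C-:4])c2)c1`

Notes on this one, read straight off the drawing. The reacting carbon C3 belongs to a benzene ring, with a ring carbon bearing hydrogen on either side of it, and it holds the isocyano group through N1, with C4 as the terminal atom of that group. The reaction as drawn: `c1coc(-c2ccc[c:3]([N+:1]#[C-:4])c2)c1>>c1coc(-c2ccc[c:3]([C:4]#[N:1])c2)c1`. The step drawn here, read from left to right, is a rearrangement of an isocyanide to a nitrile.

Start with the framework. The benzene ring is six-membered and carries two substituents in a meta relationship: the isocyano group and a furan ring. The furan ring is five-membered, with one oxygen, and it is joined to the benzene ring through the furan carbon next to that oxygen. A single ring carbon bearing hydrogen stands between the two substituted benzene carbons.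

Now the reacting atoms. In the reactant, C3 is bonded to N1, and N1 is triple-bonded to C4. N1 carries a formal plus charge and C4 a formal minus charge, so the group is neutral overall. C4 is bonded to N1 alone.

Two bonds change: one breaks and one forms. C3-N1 breaks. C3-C4 forms. The triple bond between the nitrogen and the carbon is drawn on both sides of the arrow.

What is new in the product is a cyano group on C3: C3 now bears C4, and N1 is the terminal atom, bonded to C4 alone. The product carries no formal charges. Reactant and product are isomers, one molecule on each side of the arrow. The furan ring and its link to the benzene ring are drawn the same on both sides.

Both barriers count from the reactant at its lowest located minimum, at B3LYP-D3(BJ)/def2-SVP in the gas phase, with geometries and harmonic frequencies of that level; in this class one molecule passes through the saddle point. Zero-point energy is what a molecule's vibrations keep at absolute zero; a barrier takes in its change from starting point to saddle point. In electronic energy 42.2 kcal/mol, with zero-point energy 40.6 kcal/mol: this reaction's correction comes to -1.6 kcal/mol. 192 reactions counted for the class: a median correction of -1.6 kcal/mol, four in five between -1.8 kcal/mol and -1.6 kcal/mol. Taking 1.6 kcal/mol off the electronic barrier of each of these reactions gave the one with zero-point energy to within 0.2 kcal/mol in at least four cases in five: the margin to keep. Here: 42.2 kcal/mol less 1.6 kcal/mol leaves 40.6 kcal/mol, against 40.6 kcal/mol computed: 0.0 kcal/mol apart, inside the margin.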